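`CC(C)=C(N)N[CH:9](C)[OH:4]`

Look at the bonds to be made and broken between H9, H4, C9 and O4 in `CC(C)=C(N)N[CH:9](C)[OH:4]>>CC(C)=C(N)N[C:9](C)=[O:4].[H][H]`. The class of this step gathers steps that start from one molecule, drawn from two public data sets and recomputed alike, in each of which, as here, a hydrogen-hydrogen bond forms, a carbon-hydrogen bond breaks, a hydrogen-oxygen bond breaks and a carbon-oxygen single bond becomes a double bond. Of a structure only the changing bonds, and which of them have an atom in common, decide on membership; 9 non-hydrogen atoms is the largest member's size.

What are you looking at? The reactant, `CC(C)=C(N)N[CH:9](C)[OH:4]`, is one molecule in which C9 carries four different things: a methyl group, the hydrogen H9, the oxygen O4 and a nitrogen. O4 is a hydroxyl oxygen, bonded to C9 and to H4. The nitrogen on C9 bears a hydrogen of its own and is bonded to one end of a carbon-carbon double bond. That alkene carbon also bears an amino group, and the other alkene carbon bears two methyl groups. Which bonds change? H4-H9 forms, C9-H9 and O4-H4 break, and C9-O4 rises to a double bond. How many atoms take part at the saddle point? The reacting atoms there form a ring of four atoms: C9, O4, H4 and H9. And what do you get? You get two molecules. One is dihydrogen, `[H][H]`. The other is `C[C:9](=[O:4])NC(N)=C(C)C`, an amide in which C9 now bears a doubly bonded O4, with its methyl group and the nitrogen as its other two neighbours.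

Gas phase, electronic energies, barriers from the minimum at the reactant end of the path; the geometries come from B3LYP-D3(BJ)/def2-SVP. Between B3LYP-D3(BJ)/def2-SVP and ωB97M-V/def2-TZVP this step's barrier moves by +2.9 kcal/mol: from 67.2 kcal/mol to 70.1 kcal/mol. Its class, 106 steps computed alike, has a median of +2.6 kcal/mol for that change, with eight of ten from +1.9 kcal/mol to +5.4 kcal/mol: this step lies inside that span. Here the allowance outweighs the class's median move, +2.6 kcal/mol; the barrier at ωB97M-V/def2-TZVP of a next step computed alike is estimated by its barrier at B3LYP-D3(BJ)/def2-SVP with the class's median added, give or take 2.8 kcal/mol: in the class itself that held for eight of ten or more of the steps. Left as it stands, this step's 67.2 kcal/mol at B3LYP-D3(BJ)/def2-SVP lies 2.9 kcal/mol from its barrier at ωB97M-V/def2-TZVP; with the median added the sum reads 69.8 kcal/mol and misses by 0.3 kcal/mol: within the allowance. This step belongs to the 106 steps counted.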